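Five atoms make up the ring in which the bonds change in `COC(=O)[N:1]=[N+:3]=[N-:7].C[C:2](C1CC1)=[CH2:5]>>COC(=O)[N:1]1[N:3]=[N:7][C@@:2](C)(C2CC2)[CH2:5]1`: N1, N3 and N7 of the azide, C2 and C5 of the alkene. The azide is a chain of three nitrogen atoms, drawn with a formal positive charge on the central N3 and a formal negative charge on the terminal N7. Its other terminal atom, N1, carries the carbonyl carbon of a methyl ester group. The alkene is a hydrocarbon whose double bond joins C2 to C5. C5 is a methylene end with two hydrogens; C2 carries a methyl group and a cyclopropyl group, a three-membered carbon ring attached through one of its carbons. The two ends of the azide chain add across the two ends of the double bond: N1-C5 forms at the methylene end and N7-C2 forms at the substituted carbon. In the same step C5-C2 drops to a single bond and N1-N3 drops to a single bond. The new ring has five atoms, the formal charges are gone, C2 is now a quaternary carbon, and C5 is a ring methylene between N1 and C2.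

We have computed 35 reactions of this reaction's class ourselves and counted them into a card (a summary in numbers, counted over reactions of one class); as drawn, each of them is a 1,3-dipolar cycloaddition of an azide to an alkene; these reactions all pair an azide with 1,1-dicyanoethene or a 1,1-disubstituted alkene; of each the card counts the path that bonds the substituted carbon of the alkene to the terminal nitrogen of the azide. Energies are electronic energies at ωB97M-V/def2-TZVP//B3LYP-D3(BJ)/def2-SVP in the gas phase; a barrier counts from the separated molecules. The card's barriers have a median of 17.1 kcal/mol; eight of ten lie between 15.1 kcal/mol and 22.0 kcal/mol. On its own members, one left out at a time, the card's estimate errs by 2.6 kcal/mol on the mean and stays within two kcal/mol for 51% of them. Made without this reaction, the estimate is 16.9 kcal/mol. This reaction's own calculation finds a barrier of 21.9 kcal/mol. This barrier lies at the upper edge of the span in which eight of ten of the card's barriers lie, within 0.1 kcal/mol of that end. The estimate came out 5.0 kcal/mol too low, a miss larger than the card's mean error of 2.6 kcal/mol. At the saddle point, for N1-C5 eight of ten of the card's reactions have 1.92 Å to 2.16 Å, the card estimates 2.04 Å, and the calculation gives 2.16 Å; for N7-C2 eight of ten of the card's reactions have 2.17 Å to 2.38 Å, the card estimates 2.27 Å, and the calculation gives 2.17 Å. The estimate makes N7-C2 the longer of the two forming bonds; in the calculation they are equally long to within 0.03 Å.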